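`C[SiH:7](C)[O:8]/[C:1](C(F)(F)F)=[CH:5]\[C:3](CC#N)=[O:6]>>C[SiH:7](C)[O:6]/[C:3](CC#N)=[CH:5]\[C:1](C(F)(F)F)=[O:8]`

`C[SiH:7](C)[O:8]/[C:1](C(F)(F)F)=[CH:5]\[C:3](C(F)F)=[O:6]>>C[SiH:7](C)[O:6]/[C:3](C(F)F)=[CH:5]\[C:1](C(F)(F)F)=[O:8]`

One class holds both reactions shown: taken from left to right as drawn, either one is a 1,5-shift of a silyl group between the two oxygens of a silyl enol ether of a 1,3-dicarbonyl compound.

One group separates the two structures: the cyanomethyl member carries a cyanomethyl group at the place where the difluoromethyl member carries a difluoromethyl group. On the left-hand side of each reaction stands a silyl enol ether. Its dimethylsilyl group, Si7 with its hydrogen and two methyl groups, is bonded to O8. O8 sits on C1, which bears a trifluoromethyl group and a double bond to C5. C5 carries one hydrogen and is joined to C3, a ketone carbon with its double bond to O6. The right-hand side is again a silyl enol ether, with the silyl group on the other oxygen and the ketone at the trifluoromethyl end. In both members O6-Si7 forms and O8-Si7 breaks. C3-C5 rises to a double bond, and C1-O8 rises to a double bond. O6-C3 drops to a single bond, and C5-C1 drops to a single bond. The changed group stands on C3 on both sides, bonded directly to an atom whose bonds change. On the left-hand side that atom is the ketone carbon, on the right-hand side the enol carbon that holds O6. In the cyanomethyl member a methylene carbon joins C3 and bears the cyano group; in the difluoromethyl member the carbon joined to C3 bears both fluorine atoms and a hydrogen.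

The same structures, those optimised at B3LYP-D3(BJ)/def2-SVP, are used at both levels; a reaction energy is, for both members, the difference between the reactant and the product, each at its lowest located minimum, left-hand side subtracted from right-hand side; lower means further towards the negative; at 1.0 kcal/mol or less apart, two reaction energies are too close to call; only the level changes; the reaction energies stay electronic and in the gas phase.

At M06-2X/def2-TZVP the cyanomethyl member shows a reaction energy of 2.2 kcal/mol, the difluoromethyl member one of -0.2 kcal/mol: the difluoromethyl member is lower in reaction energy by 2.4 kcal/mol.

Taken at ωB97M-V/def2-TZVP, the reaction energy is 1.6 kcal/mol in the cyanomethyl member's case and 0.0 kcal/mol in the difluoromethyl member's: the difluoromethyl member is lower in reaction energy by 1.6 kcal/mol.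

The difluoromethyl member's reaction energy less the cyanomethyl member's equals the energy of an exchange on paper, in which the difluoromethyl member's reaction runs forwards and the cyanomethyl member's backwards.

From M06-2X/def2-TZVP to ωB97M-V/def2-TZVP, -0.6 kcal/mol is the shift of the cyanomethyl member's reaction energy and +0.2 kcal/mol that of the difluoromethyl member's: the difference goes from -2.4 kcal/mol to -1.6 kcal/mol, a change of 0.8 kcal/mol.

In this class, where 41 pairs of 50 reactions are counted, the median shift of a reaction energy is 0.1 kcal/mol in size, the median change of a difference 0.1 kcal/mol; eight in ten differences change by 0.2 kcal/mol or less; of 10 pairs with a lower member at M06-2X/def2-TZVP, that member is still the lower at ωB97M-V/def2-TZVP in 9, the other one in none, and the call is too close in 1; this pair is part of that count.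

If a further pair from the class is to be judged, estimate the difference at ωB97M-V/def2-TZVP by the one at M06-2X/def2-TZVP; eight times out of ten the two lie within 0.2 kcal/mol; in 9 of the 10 ranked pairs the lower member stays the same; in this class one reaction energy alone shifts no more than a difference changes: 0.1 kcal/mol against 0.1 kcal/mol in the median; what is measured is the change of level, not the error of either level.

The rule, applied to this pair, misses by 0.8 kcal/mol, outside the 0.2 kcal/mol allowed; the ranking is the same both times: the difluoromethyl member lies lower at M06-2X/def2-TZVP and at ωB97M-V/def2-TZVP.

How often such an estimate holds was counted on some computed cases of the class; for further cases it may hold less often.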